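On the left of `N#CC[NH:7][CH3:1]>>N#CC[NH2+:7][CH2-:1]`, the nitrogen N7 carries a methyl group, a cyanomethyl group and one hydrogen of its own. What changes in this step is this: a hydrogen-nitrogen bond forms and a carbon-hydrogen bond breaks; the class of this step holds steps that start from one molecule, taken from two public data sets and computed anew, that share one pattern of such changes with it. For the class it counts which bonds change and which of them share an atom, nothing else in the molecule; no member has more than 9 non-hydrogen atoms.

The reactant is a neutral secondary amine, with no formal charge on any atom. Its two carbon arms differ. C1 is the methyl carbon: it is bonded to N7 and to three hydrogens, and H1 is one of those three. The other arm runs from N7 through a methylene carbon to the cyano group, whose carbon-nitrogen triple bond ends the chain. N7 has three bonds and, as a neutral amine nitrogen, a lone pair. The hydrogen H1 changes partner between two atoms that are directly bonded to each other: C1-H1 breaks and N7-H1 forms, and these two changes share H1. One molecule goes in and one molecule comes out, with the same atoms. The product has N7-H1 as its new bond. N7 now bears two hydrogens and a formal positive charge, and its neighbour C1 bears two hydrogens and a formal negative charge.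

One level throughout, B3LYP-D3(BJ)/def2-SVP, gas phase, geometries and harmonic frequencies included; in this class one molecule passes through the saddle point; each barrier is taken from the minimum at the reactant end of the path. Zero-point energy is what a molecule's vibrations keep at absolute zero; a barrier takes in its change from starting point to saddle point. In electronic energy the barrier is 86.6 kcal/mol, with zero-point energy 82.7 kcal/mol: this step's correction comes to -3.9 kcal/mol. Over 197 counted steps of the class: a median correction of -3.7 kcal/mol, -4.3 kcal/mol to -3.2 kcal/mol for four in five; this step's correction lies inside that range. To estimate a further step of this class, take 3.7 kcal/mol off its electronic barrier and expect to be within 0.6 kcal/mol, as for at least four in five counted steps. Here: 82.9 kcal/mol with the median correction, 82.7 kcal/mol by the calculation: 0.2 kcal/mol apart, inside the margin.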